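What has to be known before anything is said about this pair? The frontier orbitals come to mind, and for those the two molecules need names: partner A is `N#CC[C:4]#[N+:5][S-:9]`, which bears C4, N5 and S9, and partner B is `C/[N:7]=[CH:6]/CCC#N`, which bears C6 and N7. Partner A has the HOMO of partner A at -6.3 eV at B3LYP-D3(BJ)/def2-SVP, alongside the LUMO of partner A at -1.1 eV at B3LYP-D3(BJ)/def2-SVP. Partner B has the HOMO of partner B at -7.2 eV at B3LYP-D3(BJ)/def2-SVP, alongside the LUMO of partner B at -0.4 eV at B3LYP-D3(BJ)/def2-SVP. Which filled orbital faces which empty one? Across the pair, the gap from the HOMO of partner A to the LUMO of partner B at B3LYP-D3(BJ)/def2-SVP, 6.0 eV, and the gap from the HOMO of partner B to the LUMO of partner A at B3LYP-D3(BJ)/def2-SVP, 6.0 eV, are about the same. Does charge then move at all, and in which direction? That question has to wait for the saddle point.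

The step as drawn is `N#CC[C:4]#[N+:5][S-:9].C/[N:7]=[CH:6]/CCC#N>>C[N:7]1[C:4](CC#N)=[N:5][S:9][C@@H:6]1CCC#N`.

The step drawn here, read from left to right, is a 1,3-dipolar cycloaddition of a nitrile sulfide to an imine.

Now the drawing. C4 carries a methylene bearing a cyano group, N5 bears the formal positive charge, and S9 the formal negative one. C6 carries a two-carbon chain ending in a cyano group, and N7 carries a methyl group. The product is a five-membered ring. The new bonds are C4-N7 and S9-C6. C4-N5 goes from triple to double, and N7-C6 drops to a single bond. How long are the new bonds at the saddle point, and how far has each come?

The optimised structure, which has a single imaginary frequency of 293i cm-1, shows lengths of 2.05 Å for C4-N7 and 2.88 Å for S9-C6 at the transition state. The yardstick is C4-N7 at 1.39 Å at the product end of the path, with S9-C6 at 1.86 Å. For a second measure, by bond order is meant the Wiberg bond order in the IAO basis, by charge the IAO charge, at B3LYP-D3(BJ)/def2-SVP. The saddle point carries a C4-N7 bond order of 0.31 at the transition state and an S9-C6 bond order of 0.18. In terms of the whole path, C4-N7 stands at 28% of its change in bond order, and S9-C6 stands at 18% of its change in bond order. The bonds already present in the partners show a C4-N5 bond order of 2.21 and an N7-C6 bond order of 1.73. Where on the path does that place the structure? The two forming bonds have made 23% of their change in bond order on average, and the saddle point is early.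

Back to the open question of charge: partner B has given up 0.10 e of charge at the transition state, and partner A has taken up 0.10 e of charge at the transition state.

What does it take to bend each partner into this shape? Energies now enter, and unless something else is named, an energy here is an electronic energy at ωB97M-V/def2-TZVP on geometries from B3LYP-D3(BJ)/def2-SVP in the gas phase, and a barrier is counted from the separated molecules. For the bending, the electronic distortion energy of partner B at B3LYP-D3(BJ)/def2-SVP in the gas phase, 6.1 kcal/mol, is smaller than that of partner A, 13.4 kcal/mol. Set against it is an electronic interaction energy of -26.3 kcal/mol between the two distorted partners at the transition state at B3LYP-D3(BJ)/def2-SVP in the gas phase.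

How high is the barrier, then? The calculation arrives at a barrier in electronic energy above the separated molecules at ωB97M-V/def2-TZVP//B3LYP-D3(BJ)/def2-SVP in the gas phase that comes to -2.3 kcal/mol. The second count is a barrier in electronic energy above the complex of the two partners at ωB97M-V/def2-TZVP//B3LYP-D3(BJ)/def2-SVP in the gas phase that comes to 11.3 kcal/mol.

Counted from the separated molecules this barrier is negative: the two first bind to a complex 13.6 kcal/mol below them, and the saddle point still lies below where they started.

Where does the step end? It ends with a reaction energy of -53.9 kcal/mol in electronic energy between the separate, relaxed molecules of the two sides at ωB97M-V/def2-TZVP//B3LYP-D3(BJ)/def2-SVP in the gas phase.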